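The forecaster could see the two reactants, `C/[CH:6]=[CH:8]\N` and `C=[CH:2][N:9](C)C`, the product `C=[CH:2][CH:6](C)[CH:8](N)[N:9](C)C`, and the list of bonds that change. It could see no geometry of the saddle point, no bond order and no energy.

The drawn structures say this much. In the dimethylamino reactant, N9 is bonded to the vinyl carbon C2. In the other reactant, C6 bears a methyl group and is doubly bonded to C8, which bears the amino group. In the product, C2 is bonded to C6 and N9 is bonded to C8. Two new bonds therefore appear, C2-C6 forms and N9-C8 forms, while N9-C2 breaks and C8-C6 drops to a single bond. The four reacting atoms C2, C6, C8 and N9 make up a ring of four atoms at the transition state.

The forecaster reasoned that such a four-membered arrangement, in which a sigma bond is exchanged against a pi bond, has an unfavourable orbital layout. It expected a very high barrier on that ground. The forecaster thought that nothing in the two molecules would activate the step, since it saw both as electron-rich and found neither acid nor metal to assist. Some relief was expected from the amino group on C8, which the forecaster pictured as supporting positive character there and making C6 the attacking carbon. The forecaster judged C2 to be a poor electrophile all the same. The lone pair on N9 and the pi system of the migrating vinyl carbon were thought to ease the exchange somewhat. The forecaster argued that a high barrier with little driving force should give a central transition state. It expected N9-C2 to be substantially stretched there, and it expected C2-C6 to be only partly formed.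

Bond orders (Wiberg, IAO basis) and IAO charges are ours, at B3LYP-D3(BJ)/def2-SVP on the geometries of the RGD1 data set. The saddle point and the energies are that set's own: electronic energies at B3LYP-D3/TZVP in the gas phase, each side as the set optimised it, each molecule on its own. The set assigned the saddle point to this reaction with a trained classifier, and it reports no path followed from it at a DFT level.

The geometry of the four-membered ring comes next, beginning with the new carbon-carbon contact. The optimised saddle point has a C2-C6 distance of 1.64 Å at the transition state. The forecast of 2.00 Å for C2-C6 was 0.36 Å too long. The bond between nitrogen and the vinyl carbon shows an N9-C2 distance of 1.57 Å. For this bond, the forecast of 1.95 Å for N9-C2 was 0.38 Å too long. The third side of the ring, between nitrogen and the carbon that bears the amino group, shows an N9-C8 distance of 2.08 Å.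

The bond orders describe the same picture in another measure. The analysis assigns a bond order of 0.80 for C2-C6 and a bond order of 0.81 for N9-C2. For the remaining two sides of the ring it assigns a bond order of 0.38 for N9-C8 and a bond order of 1.06 for C8-C6.

Expressed as shares of each bond's change between reactant and product, C2-C6 stands at 79% of its change in bond order, and N9-C8 stands at 39% of its change in bond order. For the breaking bond, N9-C2 stands at 30% of its change in bond order. Comparing the carbon-carbon bond with each of the two bonds to nitrogen: at the transition state, N9-C8 is less advanced than C2-C6, and at the transition state, C2-C6 is further along than N9-C2. Over the whole set, on average the three forming and breaking bonds stand at 49% of their change in bond order at the transition state. As to where the saddle point stands between the two sides, the blind forecast that the transition state would be central holds: the transition state is central.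

The energies close the account. The two sides differ by a reaction energy of -11.7 kcal/mol. The back reaction has a reverse barrier above the product that comes to 68.8 kcal/mol. In the forward direction the data set has a barrier of 57.1 kcal/mol above the separate reactants. On this height, the blind forecast of 75.0 kcal/mol for the barrier was 17.9 kcal/mol too high.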